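`CS(=O)(=O)[N:4]=[N+:5]=[N-:2].C[C:7](C=O)=[CH2:1]`

Five atoms make the ring where the bonds change: N4, N5, N2, C7 and C1. I write the step down before anything else. Here it is: `CS(=O)(=O)[N:4]=[N+:5]=[N-:2].C[C:7](C=O)=[CH2:1]>>CS(=O)(=O)[N:4]1[N:5]=[N:2][C@@:7](C)(C=O)[CH2:1]1`.

As drawn, from left to right, this step is a 1,3-dipolar cycloaddition of an azide to an alkene.

I read the left side. The azide chain runs N4, N5, N2. N4 carries the sulfonyl group, and that group carries a methyl group. N5 has a formal plus charge and N2 a formal minus charge. In the second molecule, C1 is a methylene end, doubly bonded to C7. C7 bears a methyl group and a formyl group.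

Now the right side. N4 is bonded to C1. N2 is bonded to C7. Two bonds form: N4-C1 and N2-C7. N4-N5 drops to a single bond. C1-C7 drops to a single bond. Both formal charges are gone from the drawing. C7 now carries four different groups.

One more thing about the saddle point: in it, the formyl group is s-cis to the reacting double bond. The carbonyl group on C7 is a bystander to the bond changes, and its oxygen stands on the same side of its bond to C7 as the double bond C1-C7.

What is still open? How high is the saddle point above the two separated molecules? How much does that figure move when the geometries stay and the level changes? Where does the step end?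

Time for an energy. Here the level is ωB97M-V/def2-TZVP//B3LYP-D3(BJ)/def2-SVP in the gas phase, energies are told in electronic energy and a barrier is measured from the separated molecules, save where something else is named. For this saddle point the calculation gives a 19.6 kcal/mol barrier above the separated molecules, in electronic energy at ωB97M-V/def2-TZVP//B3LYP-D3(BJ)/def2-SVP in the gas phase.

I keep every geometry and change only the level. The barrier in electronic energy above the separated molecules in the gas phase, always with the saddle point and the minima on both sides as optimised at B3LYP-D3(BJ)/def2-SVP, comes to 11.7 kcal/mol at B3LYP-D3(BJ)/def2-SVP, 15.9 kcal/mol at M06-2X/6-31G(d), 21.9 kcal/mol at M06-2X/def2-TZVP, 21.7 kcal/mol at ωB97X-D/def2-TZVP and 19.6 kcal/mol at ωB97M-V/def2-TZVP.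

I take the shifts one at a time. With B3LYP-D3(BJ)/def2-SVP as the reference, M06-2X/6-31G(d)//B3LYP-D3(BJ)/def2-SVP gives a barrier, counted from the separated molecules, that is 4.2 kcal/mol higher, in electronic energy in the gas phase. Next, with B3LYP-D3(BJ)/def2-SVP as the reference, M06-2X/def2-TZVP//B3LYP-D3(BJ)/def2-SVP gives a barrier, counted from the separated molecules, that is 10.2 kcal/mol higher, in electronic energy in the gas phase. Then, with B3LYP-D3(BJ)/def2-SVP as the reference, ωB97X-D/def2-TZVP//B3LYP-D3(BJ)/def2-SVP gives a barrier, counted from the separated molecules, that is 10.0 kcal/mol higher, in electronic energy in the gas phase.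

Now the end of the path. The step comes out with a -25.1 kcal/mol reaction energy between the minima at the two ends of the path, in electronic energy at ωB97M-V/def2-TZVP//B3LYP-D3(BJ)/def2-SVP in the gas phase. I also have a -17.7 kcal/mol reaction energy between the minima at the two ends of the path, in electronic energy at B3LYP-D3(BJ)/def2-SVP in the gas phase.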